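Question: for the transfer of two hydrogen atoms from `N#CC(N)N` to `C=CC`, how high is the barrier, how long are the two new bonds to carbon at the saddle point, and where between the two sides does that saddle point stand?

The forecaster could see the drawn structures, the list of bonds that change, and the method and medium of the calculation. It could see no energy, no length and no bond order. The labelled reaction is `C[CH:2]=[CH2:1].N#C[CH:9](N)[NH2:7]>>[H]/[N:7]=[C:9](/N)C#N.C[CH2:2][CH3:1]`. Read off the structures, H9 sits on C9 and H7 sits on N7 in the reactant. In the products, the former H9 sits on C2 and the former H7 sits on C1. Two bonds form, C2-H9 and C1-H7, and two bonds break, H9-C9 and H7-N7. C9-N7 rises to a double bond, and C2-C1 drops to a single bond. The products are `[H]/N=C(/N)C#N` and `CCC`. At the transition state the reacting atoms form a ring of six atoms.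

On the barrier, the forecaster reasoned that two strong bonds to hydrogen would have to be stretched at once. It reasoned further that the alkene offers no help, since to the forecaster it was neither polarised nor otherwise activated. A high barrier was therefore expected. The forecaster thought that H9-C9 is weakened by the two amino groups and the cyano group on C9. That weakening was expected to take something off the barrier of a simple amine.

On the lengths, the forecaster argued that the weakened H9-C9 bond would give way more readily than H7-N7. H9 should therefore stand close to C2 at the saddle point. H7 was expected to remain near N7, so that C1-H7 should be the longer of the two new bonds.

On the position, the forecaster assumed that hydrogenating the alkene would release more energy than the making of the imine costs. It judged that such a reaction energy would go with an early transition state, and it reasoned that one hydrogen partly handed over and the other little moved would point the same way.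

The RGD1 data set reports no path followed from this saddle point at a DFT level; it assigned the saddle point to this reaction with a trained classifier. The saddle point and the energies are the set's: electronic energies at B3LYP-D3/TZVP in the gas phase, each side as the set optimised it, each molecule on its own. Ours, at B3LYP-D3(BJ)/def2-SVP on the set's geometries, are the bond orders (Wiberg, IAO basis) and the IAO charges.

The geometry comes first, beginning with the bond to the substituted carbon. The optimised saddle point has C2-H9 at 1.25 Å at the transition state. The forecast of 1.35 Å for C2-H9 was 0.10 Å too long, which counts as a hit. At the terminal carbon it has C1-H7 at 1.60 Å. On this second length: the forecast of 1.60 Å for C1-H7 was exactly right, which counts as a hit. The two breaking bonds complete the ring, with H9-C9 at 1.53 Å and H7-N7 at 1.14 Å.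

Next come the bond orders, each taken as a share of its change between the two sides. For the pair that carries H9: C2-H9 stands at 63% of its change in bond order, and H9-C9 stands at 66% of its change in bond order. For the pair that carries H7: C1-H7 stands at 28% of its change in bond order, and H7-N7 stands at 29% of its change in bond order. At the transition state, C2-H9 is further along than C1-H7. H9-C9 is further along than H7-N7 at the transition state. The two skeletal bonds appear as C9-N7 with a bond order of 1.26 at the transition state and C2-C1 with a bond order of 1.31. On average the four forming and breaking bonds stand at 47% of their change in bond order. As to where the saddle point stands, the blind forecast that the transition state would be early does not hold: this is a central transition state.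

The energies close the answer. For the step as a whole the data set has a -15.9 kcal/mol reaction energy. The way back meets a 49.8 kcal/mol reverse barrier above the separate products. In the forward direction the calculation finds a 33.8 kcal/mol barrier above the separate reactants. Against that figure, the blind forecast of 42.0 kcal/mol for the barrier was 8.2 kcal/mol too high. A second calculation, at the more reliable ωB97M-V/def2-TZVP//B3LYP-D3(BJ)/def2-SVP and with each molecule at its lowest located minimum, gives this step a forward barrier of 42.0 kcal/mol.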